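Start with what stands on the page: `Clc1ccc([N:8]=[N+:2]=[N-:4])cc1.C[C:1](CC#N)=[CH2:9]>>C[C@:1]1(CC#N)[N:8](c2ccc(Cl)cc2)[N:2]=[N:4][CH2:9]1`. N8 carries the aryl group. C1 carries a methyl group and a methylene that bears a cyano group, and C9 is a bare methylene end. N4 is the terminal nitrogen of the azide and bears no group. Two bonds form, N8-C1 and N4-C9, closing a product ring of five atoms: N8, N2, N4, C9 and C1. The double bonds C1-C9 and N8-N2 each drop to a single bond. In all four members the reacting atoms form a ring of five atoms at the transition state.

The alkene `C=C(C)CC#N` is the same throughout. What varies is the group on N8, and it sits directly on an atom that takes a new bond. In `[N-:4]=[N+:2]=[N:8]c1ccc(Cl)cc1`, the 4-chlorophenyl member, a chlorine stands opposite the ring carbon bonded to N8. In `N#Cc1ccc([N:8]=[N+:2]=[N-:4])cc1`, the 4-cyanophenyl member, a cyano group holds that same place. In `N#Cc1cccc([N:8]=[N+:2]=[N-:4])c1`, the 3-cyanophenyl member, the cyano group stands meta to that ring carbon. In `[N-:4]=[N+:2]=[N:8]c1c(F)c(F)c(F)c(F)c1F`, the pentafluorophenyl member, fluorine sits on all five remaining ring carbons, including both that flank the carbon bonded to N8. Grouped as drawn, three members have a substituent opposite that carbon, two have a cyano group, and one has substituents right beside it.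

The drawings leave open how high the barrier is and whether the four differ at all. Each member needs its own number. One convention comes with them: here the level is ωB97M-V/def2-TZVP//B3LYP-D3(BJ)/def2-SVP in the gas phase, energies are told in electronic energy and a barrier is measured from the separated molecules, save where something else is named.

How high, then, is the climb in each case? In rising order of the barrier in electronic energy above the separated molecules at ωB97M-V/def2-TZVP//B3LYP-D3(BJ)/def2-SVP in the gas phase: the pentafluorophenyl member, 16.9 kcal/mol; the 3-cyanophenyl member, 18.5 kcal/mol, and the 4-chlorophenyl member, 18.8 kcal/mol, and the 4-cyanophenyl member, 19.0 kcal/mol, about the same.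

A barrier alone leaves open what else changes from member to member. Does the reaction energy vary along with it? In rising order of the reaction energy in electronic energy between the separate, relaxed molecules of the two sides at ωB97M-V/def2-TZVP//B3LYP-D3(BJ)/def2-SVP in the gas phase: the pentafluorophenyl member, -32.0 kcal/mol; the 4-chlorophenyl member, -29.0 kcal/mol, and the 3-cyanophenyl member, -28.4 kcal/mol, and the 4-cyanophenyl member, -28.3 kcal/mol, about the same.

Next the geometry: are the two new bonds equally long at the transition state, and is the answer the same in each member? N4-C9 at the transition state of the 4-chlorophenyl member, 2.05 Å, is shorter than N8-C1, 2.21 Å, and N8-C1 at the transition state of the 3-cyanophenyl member, 2.22 Å, is longer than N4-C9, 2.05 Å. For the remaining pair, N8-C1 at the transition state of the 4-cyanophenyl member, 2.22 Å, is longer than N4-C9, 2.04 Å, and N8-C1 at the transition state of the pentafluorophenyl member, 2.22 Å, is longer than N4-C9, 2.02 Å.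

Charge comes next; bond orders are Wiberg bond orders in the IAO basis and charges are IAO charges, at B3LYP-D3(BJ)/def2-SVP. Does the methylene end C9 carry a different charge from one member to the next? The calculation has C9 with a charge of -0.29 e at the transition state of the 4-chlorophenyl member and C9 with a charge of -0.29 e at the transition state of the 3-cyanophenyl member. Beside these stand C9 with a charge of -0.29 e at the transition state of the 4-cyanophenyl member and C9 with a charge of -0.28 e at the transition state of the pentafluorophenyl member.

One question remains: how far along the path does each saddle point stand? The transition state is early in all four members.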